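`C[C:6](C)=[N+:9](c1ccc(Cl)cc1)[BH3-:7]>>C[CH:6](C)[N:9](c1ccc(Cl)cc1)[BH2:7]`

`C[C:6](C)=[N+:9](C1CC1)[BH3-:7]>>C[CH:6](C)[N:9](C1CC1)[BH2:7]`

Each of the two reactions drawn here, read from left to right, is a hydride shift from boron to carbon in the Lewis adduct of a borane and an imine.

What stays the same in both reactions is the core of the molecule. C6 carries two methyl groups and is double-bonded to N9, which has a positive formal charge. N9 is also bonded to B7, which has a negative formal charge and three hydrogens, one of them H7. In each reaction H7-C6 forms, B7-H7 breaks, and C6-N9 drops to a single bond. B7 and N9 stay joined as drawn.

The one thing changed is the third group on N9. The 4-chlorophenyl member has a benzene ring there, joined through one ring carbon, with the chlorine on the opposite side of the ring. The cyclopropyl member has a three-membered carbon ring there, also joined through one ring carbon. Either group sits directly on N9, the atom between C6 and B7, and no bond inside either group forms or breaks.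

Each product is a neutral molecule with no formal charges. N9 has three single bonds, to B7, to C6 and to the varied group. C6 now bears the former H7 and the two methyl groups, making an isopropyl group on nitrogen, and B7 has two hydrogens left.

The geometries come from B3LYP-D3(BJ)/def2-SVP for both levels; the barriers are given in electronic energy, in the gas phase; which barrier is the lower is said only for gaps over 1.0 kcal/mol; both members' barriers are counted from the reactant at its lowest located minimum.

At M06-2X/def2-TZVP the barrier is 24.8 kcal/mol for the 4-chlorophenyl member and 24.2 kcal/mol for the cyclopropyl member; with 0.6 kcal/mol between the two, the barriers are too close to call.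

At ωB97M-V/def2-TZVP one finds a barrier of 25.4 kcal/mol for the 4-chlorophenyl member and of 23.8 kcal/mol for the cyclopropyl member, a gap of 1.6 kcal/mol with the cyclopropyl member as the lower.

The change from M06-2X/def2-TZVP to ωB97M-V/def2-TZVP moves the 4-chlorophenyl member's barrier by +0.6 kcal/mol and the cyclopropyl member's by -0.4 kcal/mol; the gap, the cyclopropyl member's barrier less the 4-chlorophenyl member's, goes from -0.6 kcal/mol to -1.6 kcal/mol: a move of 1.0 kcal/mol.

With 115 pairs of 80 reactions of this class counted, a barrier's move has a median size of 0.5 kcal/mol, a gap's move one of 0.4 kcal/mol, and eight of ten gaps move by no more than 0.8 kcal/mol; where the gap is called at M06-2X/def2-TZVP, in 73 pairs, the order holds at ωB97M-V/def2-TZVP in 70, turns in none and is too close to call in 3; this pair is one of those counted.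

As for a further pair of this class, the gap at M06-2X/def2-TZVP stands for the gap at ωB97M-V/def2-TZVP, give or take 0.8 kcal/mol in eight cases of ten; the barriers themselves move somewhat further: 0.5 kcal/mol in the median against 0.4 kcal/mol, less than twice as far; the 0.8 kcal/mol comes from the spread of the gaps' moves and says nothing of the error of either level.

For this pair the gap's move is 1.0 kcal/mol: beyond the 0.8 kcal/mol that covers eight cases of ten; the order of the two is too close to call at M06-2X/def2-TZVP and called at ωB97M-V/def2-TZVP, with the cyclopropyl member the lower.

How often such an estimate holds was counted on some computed cases of the class; for further cases it may hold less often.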